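A: The forecaster saw the structures, the bonds that change, the level, the medium and what was asked. It saw no number of the calculation. Here is the reaction it had in front of it: `c1(ccccc1)COc1ccc(c(c1)O[CH:5][c:2]1c(cccc1)C)C#N.C([CH:1]=[CH2:6])#N>>c1cc(C)[c:2](cc1)[C@H:5](Oc1cc(OCc2ccccc2)ccc1C#N)[CH2:6][CH:1]C#N`.

B: What kind of step is that?

A: The change drawn is an attack of a carbon radical on an alkene that bears an acceptor group.

B: Read the drawing for me.

A: In the substrate, C5 carries the radical, the ether oxygen and the ring atom C2. In the acrylonitrile, C1 carries the cyano group and C6 is the methylene end. C5-C6 forms, C6-C1 falls to a single bond, and the product has its radical on C1.

B: How did the forecaster get to a barrier from that?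

A: The forecaster reasoned that the radical at C5 was strongly stabilised by its ring and by the ether oxygen. It reasoned that this delocalisation would be lost on addition. The forecaster expected a modestly exothermic step and a barrier above that of a simple alkyl radical.

B: Did anything pull the other way?

A: The forecaster argued that charge transfer from a fairly nucleophilic radical into an electron-poor alkene should lower the transition state. The forecaster thought the cyano group on the aryloxy ring would make the radical slightly less nucleophilic. It expected a small penalty from the ortho methyl group. The forecaster assumed that contacts between the acrylonitrile and the aromatic rings would be partly lost at the saddle point, and that this would raise the barrier a little.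

B: And the forming bond?

A: The forecaster pictured a fairly early transition state from the stabilised radical and the modest driving force, a mistaken inference, since by the Hammond postulate a more stable radical and a smaller driving force make a transition state later. It expected a somewhat long forming bond between C5 and C6.

B: Now the calculation. What are its terms?

A: For the energies, gas-phase electronic energy is meant, measured from the two partners' complex. The neural network potential OrbMol v2 produced the energies and geometries.

B: How high is the climb?

A: The step has a barrier that comes to 10.3 kcal/mol. The blind forecast of 10.0 kcal/mol for the barrier turned out 0.3 kcal/mol too low. One conformer and arrangement of the partners was followed, and a lower one may exist.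

B: And the energy of the whole step?

A: The calculation reports a reaction energy that comes to -13.2 kcal/mol from one end of the path to the other.

B: What do the bonds beside the new one show?

A: The alkene bond shows C6-C1 of length 1.33 Å at the reactant end, a C6-C1 distance of 1.37 Å at the transition state and a C6-C1 distance of 1.49 Å at the product end. The bond from C5 into the ring shows C2-C5 measuring 1.40 Å at the reactant end, a C2-C5 distance of 1.44 Å in the transition structure and a C2-C5 distance of 1.51 Å at the path's product end.

B: That leaves the new bond.

A: The optimised structures show C5-C6 of length 1.54 Å at the path's product end and a C5-C6 distance of 2.16 Å in the transition state. The forecast of 2.30 Å for C5-C6 came out 0.14 Å too long. The potential was fitted to ωB97M-V with def2-TZVPD.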